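Question: what does the step `O=[C:1]([N:3]=[N+:7]=[N-:4])[c:9]1ccccc1Cl>>[N:4]#[N:7].O=[C:1]=[N:3][c:9]1ccccc1Cl` do to the bonds between its labelled atoms?

The reactant `[N-:4]=[N+:7]=[N:3][C:1](=O)[c:9]1ccccc1Cl` is an acyl azide. C1 is a carbonyl carbon: it bears a doubly bonded oxygen and two single bonds, one to the ring carbon C9 and one to N3. N3 opens a chain of three nitrogens, N3, N7 and N4, drawn with a double bond N3-N7 and a double bond N7-N4, with a formal positive charge on N7 and a formal negative charge on the terminal N4. C9 belongs to a benzene ring of six carbons, and the ring carbon next to C9 bears a chlorine atom. The step drawn here, read from left to right, is a Curtius rearrangement.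

One molecule goes in and two come out. Two bonds break: C9-C1, which joins the ring to the carbonyl carbon, and N3-N7, which joins N3 to the outer two nitrogens of the chain. One bond forms: C9-N3, and with it the ring, its chlorine still on the neighbouring carbon, passes from carbon to nitrogen. N3 stays bonded to C1, and C1-N3 rises to a double bond. N7-N4 rises to a triple bond, and these two nitrogens leave as `N#N`, a molecule with no formal charge. The other product, `O=[C:1]=[N:3][c:9]1ccccc1Cl`, is an aryl isocyanate: C1 now bears two double bonds, one to oxygen and one to N3, and N3 bears C1 and the ring carbon C9.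

Geometries from B3LYP-D3(BJ)/def2-SVP; on them electronic energies in the gas phase, barriers from the reactant at its lowest located minimum. At B3LYP-D3(BJ)/def2-SVP this step's barrier is 36.3 kcal/mol, at B3LYP-D3(BJ)/def2-TZVP 29.6 kcal/mol: a move by -6.7 kcal/mol. Of its class 203 steps are computed alike: for them that move has a median of -5.7 kcal/mol, and eight of ten lie between -6.8 kcal/mol and -5.2 kcal/mol: this step lies inside that span. For a next step of this class computed alike: add the class's median to the barrier at B3LYP-D3(BJ)/def2-SVP and allow for 1.1 kcal/mol: so near the sum came to the barrier at B3LYP-D3(BJ)/def2-TZVP in eight of ten or more of these steps. Held against this step: the sum, 30.6 kcal/mol, lies 1.0 kcal/mol from the barrier at B3LYP-D3(BJ)/def2-TZVP, 29.6 kcal/mol: inside the allowance.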